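`[Pd:1]([Cl:4])(<-[P:6](C1CCCCC1)(C1CCCCC1)c1ccccc1-c1c(cccc1OC)OC)[CH2:5][CH2:3]c1c(-c2c3n(ccn3)c([nH]c2)=O)ccc(O)c1`

Look first at what stays put across this step: Pd1 keeps Cl4 and P6 on both sides, and C3 keeps its hydroxyl-bearing aryl ring with the fused heteroaryl group on it. Here is the change itself: `[Pd:1]([Cl:4])(<-[P:6](C1CCCCC1)(C1CCCCC1)c1ccccc1-c1c(cccc1OC)OC)[CH2:5][CH2:3]c1c(-c2c3n(ccn3)c([nH]c2)=O)ccc(O)c1>>[PdH:1]<-1(<-[CH2:5]=[CH:3]1c1cc(ccc1-c1c[nH]c(=O)n2ccnc21)O)(<-[P:6](C1CCCCC1)(c1ccccc1-c1c(cccc1OC)OC)C1CCCCC1)[Cl:4]`

The change drawn is a beta-hydride elimination at palladium. Keep that class in mind as you read the atoms. Both geometries and energies were produced by the neural network potential OrbMol v2. What sits on the metal? The ligands on Pd1 at the start include a dimethoxybiphenylyl dicyclohexylphosphine and chloride. The chain C5-C3 hangs from Pd1 through C5. At the start H3 and C3 are held by Pd1 in an agostic contact, which the drawing does not show. By the drawing, Pd1-H3 forms, and C3-H3 breaks; C3 joins Pd1 as part of the bound alkene.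

The forecaster had a note on the starting form, the drawing and the kind of step, and no number. It reasoned that the carbon-hydrogen bond was already pre-stretched toward a vacant site on the metal, and that with no ligand to lose and no large rotation to make, the barrier had to be small. It judged C5 opposite P6 an uncomfortable pairing of strong donors, eased as the alkyl became a weaker alkene donor, while the chloride made a weak partner for a developing hydride. It thought the electron-rich phosphine and the aryl on C3 would both help, though the ortho heteroaryl group might crowd the cyclohexyl groups and slightly spoil the alkene's alignment. Breaking even a weakened carbon-hydrogen bond, it reasoned, would cost a little more than the new hydride and alkene contacts repaid, leaving the step slightly uphill. That pointed to a fairly late saddle, with the bond to the metal nearly formed and the bond to carbon greatly stretched.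

Now set that reasoning against the calculation. OrbMol v2 was fitted to ωB97M-V/def2-TZVPD; a small network taught at this level on similar steps corrected the electronic energies. How tall is the climb? Barriers count from the starting form, as gas-phase electronic energy. The forward path crosses a 2.0 kcal/mol barrier. The barrier rests on a single starting conformer. For the barrier the forecast was 5.0 kcal/mol, 3.0 kcal/mol too high. And where does the path end? The end lies 8.9 kcal/mol below the start. For the end minus the start the guess was 2.5 kcal/mol, 11.4 kcal/mol too high. In one direction, forward or back, the barrier lies near the method's error. The electronic energies hold no zero-point energy, while a hydrogen moves in this step.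

How far does C3-H3 stretch? C3-H3 is 1.15 Å in the first minimum and 1.58 Å in the transition structure. The guess of 1.46 Å for C3-H3 in the transition state turned out 0.12 Å too short. And Pd1-H3? Pd1-H3 moves from 1.57 Å at the transition state to 1.52 Å in the second minimum. The guess for Pd1-H3 at the saddle point, 1.59 Å, proved 0.02 Å too long. What does the frame around them do? Pd1-C3 passes from 2.39 Å in the first minimum to 2.23 Å at the saddle. Pd1-C5 passes from 2.00 Å in the first minimum to 2.12 Å at the saddle point and to 2.29 Å in the second minimum. At the saddle point C5-C3 is 1.41 Å; it is 1.50 Å in the first minimum and 1.36 Å in the second minimum. At the transition state Pd1-P6 reads 2.33 Å; it is 2.44 Å in the first minimum and 2.26 Å in the second minimum. At the saddle point Pd1-Cl4 is 2.39 Å; it is 2.33 Å in the first minimum and 2.43 Å in the second minimum. The angle P6-Pd1-H3 goes from 87° in the transition state to 74° in the second minimum. At the start C5 stands across Pd1 from P6, at the end the former H3 from Cl4; rearranged forms were not computed.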